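Two bonds have to be made in `[CH:8]#[N+:7][NH-:2].Fc1ccc([CH:3]=[O:5])cc1>>Fc1ccc([C@@H:3]2[NH:2][N:7]=[CH:8][O:5]2)cc1`: C8-O5 and N2-C3. As drawn, from left to right, this step is a 1,3-dipolar cycloaddition of a nitrile imine to a carbonyl group. In `[CH:8]#[N+:7][NH-:2]`, C8 carries one hydrogen and a triple bond to N7, N7 bears the positive formal charge, and N2 bears the negative formal charge and one hydrogen. These two hydrogens are the only substituents on the three-atom chain. The partner `Fc1ccc([CH:3]=[O:5])cc1` is para-fluorobenzaldehyde: C3 is the carbonyl carbon, double-bonded to O5, and it carries one hydrogen and the aromatic ring, with the fluorine para to C3. C8-O5 ties the carbon end of the chain to the carbonyl oxygen, and N2-C3 ties the nitrogen end to the carbonyl carbon. O5-C3 drops to a single bond, and C8-N7, a triple bond as drawn in the reactant, is a double bond in the product. The product `Fc1ccc([C@@H:3]2[NH:2][N:7]=[CH:8][O:5]2)cc1` is a five-membered ring of C3, N2, N7, C8 and O5, with no formal charge on any atom. C3 is a stereocentre there, drawn with one configuration. Each barrier stands above the separated molecules; all barriers rest on electronic energies from B3LYP-D3(BJ)/def2-SVP; nothing was optimised in a solvent model: the gas-phase geometries are kept, and the energy in such a model is computed on them as they are. This step's barrier is 5.3 kcal/mol in the gas phase and 8.2 kcal/mol in a conductor-like polarizable continuum model of acetonitrile: the change of medium shifts the barrier by +2.9 kcal/mol. With 54 steps of this class counted, this change of medium moves the barrier by +2.9 kcal/mol in the median; +1.8 kcal/mol to +4.0 kcal/mol covers eight of ten steps; this step, itself counted, lies within that span. If a further step of this class is in question, to get the barrier in the conductor-like model of acetonitrile, add 2.9 kcal/mol to the one in the gas phase, plus or minus 1.1 kcal/mol, the span's greatest distance from the median; the margin takes up the spread of the shift: how near a continuum model comes to a real solvent is another matter. For the step at hand, 5.3 kcal/mol plus 2.9 kcal/mol gives 8.2 kcal/mol, the very value computed in the conductor-like model of acetonitrile, to the tenth; had nothing been added, 2.9 kcal/mol would lie between the two.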